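`c1ccc([C:2]2=[CH:9][C:8](=[O:1])[C:7](=[O:3])[O:6]2)c(C2CC2)c1`

Look at the ring as drawn. It has five members: O6, C2, C9, C8 and C7. C7 carries the carbonyl oxygen O3 and sits between the ring oxygen O6 and C8. C8 carries a second carbonyl oxygen, O1, and is also bonded to C9, the one ring carbon with a hydrogen on it. C2 is double-bonded to C9, closes the ring to O6 and carries a benzene ring with a cyclopropyl group on the neighbouring ring carbon. The two carbonyl carbons are joined directly through C7-C8.

The change as drawn is `c1ccc([C:2]2=[CH:9][C:8](=[O:1])[C:7](=[O:3])[O:6]2)c(C2CC2)c1>>c1ccc([C:2]([CH:9]=[C:8]=[O:1])=[O:6])c(C2CC2)c1.[C-:7]#[O+:3]`. The step drawn here, read from left to right, is a loss of carbon monoxide from a furan-2,3-dione to an alpha-oxoketene.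

O6-C7 and C7-C8 both break, so C7 leaves with O3. In what stays behind, C9-C2 drops to a single bond, O6-C2 rises to a double bond and C8-C9 rises to a double bond.

How hard should that be? The forecaster reasoned that the departing carbon already has its oxygen, and that the freed electron pairs should pass smoothly into the new pi bonds. It thought the ring should be somewhat destabilised by its neighbouring carbonyl groups, which should make it cheaper to break. The forecaster pictured a fairly synchronous opening with good orbital overlap.

The far side of the step called for a second estimate. The forecaster reasoned that the strong triple bond of free carbon monoxide and the two new pi bonds should be set against the two lost ring bonds. It judged the ketene to be a high-energy cumulene and the reactant to enjoy cyclic conjugation. It concluded that the step should be uphill in electronic energy.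

Numbers now need a common footing. Unless something else is named, an energy here is an electronic energy at ωB97M-V/def2-TZVP on geometries from B3LYP-D3(BJ)/def2-SVP in the gas phase, and a barrier is counted from the reactant at its lowest located minimum. For this ring opening the calculation gives a barrier of 28.8 kcal/mol in electronic energy above the reactant at its lowest located minimum at ωB97M-V/def2-TZVP//B3LYP-D3(BJ)/def2-SVP in the gas phase. The blind forecast of 32.0 kcal/mol for the barrier in electronic energy above the reactant at its lowest located minimum at ωB97M-V/def2-TZVP//B3LYP-D3(BJ)/def2-SVP in the gas phase lies 3.2 kcal/mol over the calculated value.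

The minimum at the reactant end of the path is a starting point of its own. From there the climb comes out as a barrier of 27.4 kcal/mol in electronic energy above the minimum at the reactant end of the path at ωB97M-V/def2-TZVP//B3LYP-D3(BJ)/def2-SVP in the gas phase.

Now keep the same geometries and change the method. The barrier in electronic energy above the reactant at its lowest located minimum in the gas phase, always with the saddle point and the minima on both sides as optimised at B3LYP-D3(BJ)/def2-SVP, comes to 29.5 kcal/mol at B3LYP-D3(BJ)/def2-SVP, 27.9 kcal/mol at B3LYP/6-31G(d), 28.2 kcal/mol at B3LYP-D3(BJ)/6-31G(d), 34.2 kcal/mol at ωB97X-D/def2-SVP and 28.8 kcal/mol at ωB97M-V/def2-TZVP. Taken one method at a time, set against B3LYP-D3(BJ)/def2-SVP, B3LYP/6-31G(d)//B3LYP-D3(BJ)/def2-SVP lowers the barrier, counted from the reactant at its lowest located minimum, by 1.6 kcal/mol, both in electronic energy in the gas phase. Next, set against B3LYP-D3(BJ)/def2-SVP, B3LYP-D3(BJ)/6-31G(d)//B3LYP-D3(BJ)/def2-SVP lowers the barrier, counted from the reactant at its lowest located minimum, by 1.3 kcal/mol, both in electronic energy in the gas phase. The third comparison runs like this: set against B3LYP-D3(BJ)/def2-SVP, ωB97X-D/def2-SVP//B3LYP-D3(BJ)/def2-SVP raises the barrier, counted from the reactant at its lowest located minimum, by 4.7 kcal/mol, both in electronic energy in the gas phase.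

The path ends with a reaction energy in electronic energy between the minima at the two ends of the path at ωB97M-V/def2-TZVP//B3LYP-D3(BJ)/def2-SVP in the gas phase that comes to 11.8 kcal/mol. It also shows a reaction energy in electronic energy between the minima at the two ends of the path at B3LYP-D3(BJ)/def2-SVP in the gas phase that comes to 18.5 kcal/mol. The calculation adds a reaction energy in electronic energy between the separate, relaxed molecules of the two sides at ωB97M-V/def2-TZVP//B3LYP-D3(BJ)/def2-SVP in the gas phase that comes to 14.7 kcal/mol. The blind forecast of 8.0 kcal/mol for the reaction energy in electronic energy between the separate, relaxed molecules of the two sides at ωB97M-V/def2-TZVP//B3LYP-D3(BJ)/def2-SVP in the gas phase lies 6.7 kcal/mol under the calculated value.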